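The forecaster could see the structures, the bonds that change, the level of theory, the medium and what was asked, and it could see no number of the calculation. The reaction before it was `Clc1ccc([N:3]=[N+:9]=[N-:6])cc1.CO[C:8](C)=[CH2:1]>>CO[C@:8]1(C)[N:6]=[N:9][N:3](c2ccc(Cl)cc2)[CH2:1]1`. The step drawn here, read from left to right, is a 1,3-dipolar cycloaddition of an azide to an alkene. Partner A is `[N-:6]=[N+:9]=[N:3]c1ccc(Cl)cc1`, which bears N3, N6 and N9, and partner B is `[CH2:1]=[C:8](C)OC`, which bears C1 and C8.

What do the drawn structures settle? The bonds that form are N3-C1 and N6-C8. C1-C8 drops to a single bond, and N3-N9 drops to a single bond. The ring on the right holds five atoms: N3, N9, N6, C8 and C1. C8 bears a methyl and a methoxy group, and N3 bears the chlorinated aryl ring.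

What should the alkene and the azide do to each other? The forecaster reasoned that the methoxy group on C8 would polarise the alkene and push electron density onto C1. It mistook N3 for the electrophilic end of the azide and N6 for the nucleophilic end, whereas in an azide the substituted nitrogen is the nucleophilic end and the terminal nitrogen the electrophilic end. On that mistaken premise it expected C1 to reach for N3, with that contact well advanced at the transition state.

What of the second contact? The forecaster expected N6-C8 to stay clearly longer because of the methyl and methoxy groups on C8. It also argued that a positive charge developing at C8 would be comfortable without that bond being formed.

Where on the path should the transition state lie, and how high? The forecaster reasoned that two sigma bonds would replace two pi bonds, and it concluded that the strongly exothermic step should have an early transition state. It judged that the polarisation of the alkene and mild help from the chloro group would fix the height of the barrier above the complex.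

Now the calculation. Does the path pass through an intermediate on its way to the ring? The path runs in one stage. Its saddle point carries a single imaginary frequency of 373i cm-1.

How far apart are the reacting atoms there? The optimised structure has an N3-C1 distance of 2.14 Å at the transition state. The forecast of 2.05 Å for N3-C1 turned out 0.09 Å too short, which counts as a hit. The second new contact comes out as an N6-C8 distance of 2.18 Å. The forecast of 2.45 Å for N6-C8 turned out 0.27 Å too long. Set side by side, N3-C1 at the transition state, 2.14 Å, is shorter than N6-C8, 2.18 Å. In the imaginary mode, the motion divides as follows: of the stretching of the two forming bonds in the imaginary mode, N3-C1 makes up 41%. The ring at rest has an N3-C1 distance of 1.45 Å at the product end of the path and an N6-C8 distance of 1.49 Å.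

How far have the bonds come at the saddle point? By bond order is meant the Wiberg bond order in the IAO basis, by charge the IAO charge, at B3LYP-D3(BJ)/def2-SVP. The new bonds stand at N3-C1 with a bond order of 0.33 at the transition state and N6-C8 with a bond order of 0.32. Inside the partners the structure has N3-N9 with a bond order of 1.38, C1-C8 with a bond order of 1.46 and N6-N9 with a bond order of 2.07. The two forming bonds have made 34% of their change in bond order on average, and the calculation assigns the structure a synchronicity of 0.99 at the transition state. The blind forecast that the transition state would be early holds: the transition state is early.

Has charge moved between the molecules by then? Partner A has taken up 0.14 e of charge at the transition state, and partner B has given up 0.14 e of charge at the transition state.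

What remains is the energy. Unless something else is named, an energy here is an electronic energy at M06-2X/def2-TZVP on geometries from B3LYP-D3(BJ)/def2-SVP in the gas phase and a barrier is counted from the complex of the two partners. Across the whole step the calculation has a reaction energy of -24.7 kcal/mol at M06-2X/def2-TZVP//B3LYP-D3(BJ)/def2-SVP in the gas phase, in electronic energy, between the minima at the two ends of the path. On the way up, each partner pays for its change of shape: the electronic distortion energy of partner B at B3LYP-D3(BJ)/def2-SVP in the gas phase, 12.9 kcal/mol, is smaller than that of partner A, 23.9 kcal/mol. The 23.9 kcal/mol of electronic energy to distort partner A, the 12.9 kcal/mol of electronic energy to distort partner B and the electronic interaction energy of -16.9 kcal/mol between them add up to the barrier of 19.9 kcal/mol in electronic energy above the separated molecules at B3LYP-D3(BJ)/def2-SVP in the gas phase. The climb that the step as a whole demands comes out as a barrier of 29.2 kcal/mol at M06-2X/def2-TZVP//B3LYP-D3(BJ)/def2-SVP in the gas phase, in electronic energy, above the complex of the two partners. The blind forecast of 19.0 kcal/mol for the barrier in electronic energy above the complex of the two partners at M06-2X/def2-TZVP//B3LYP-D3(BJ)/def2-SVP in the gas phase turned out 10.2 kcal/mol too low.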